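The ethyl case as drawn is `CC[N+:2](=[CH2:4])[O-:6].CC[CH:8]=[C:7](C)C>>CC[N:2]1[CH2:4][C@H:8](CC)[C:7](C)(C)[O:6]1`. The nitrone `[CH2:4]=[N+:2]([O-:6])CC` has an ethyl group on N2, with the methylene end C4 and the oxygen O6 as its two reacting ends. The alkene `CC[CH:8]=[C:7](C)C` has two methyl groups on C7 and one ethyl group on C8. C4 closes onto C8 and O6 closes onto C7, so a ring of five atoms forms from N2, C4, C8, C7 and O6. C4-N2 drops to a single bond, and C8-C7 drops to a single bond.

The other member uses the alkene `C[C:7](C)=[CH:8]C(F)(F)F`, with a trifluoromethyl group in place of the ethyl group. The nitrone stays as it was. The change therefore sits directly on C8, an atom that picks up a new bond in this step.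

The forecaster reasoned that the trifluoromethyl group would pull electron density out of the double bond. The forecaster mistook C4 for the nucleophilic end, which in a nitrone is the oxygen, and reasoned that C8 would become the electrophilic carbon that C4 attacks, though in fact the alkene's more electrophilic carbon is probably C7. It reasoned that an ethyl group would leave the alkene a sluggish partner. The forecaster expected the trifluoromethyl member to have the lower barrier, and it guessed at the size of the gap.

Unless something else is named, barriers are counted from the separated molecules and given in electronic energy, in the gas phase, at ωB97M-V/def2-TZVP//B3LYP-D3(BJ)/def2-SVP. The blind forecast that the trifluoromethyl member would have the lower barrier holds: the barrier in electronic energy above the separated molecules at ωB97M-V/def2-TZVP//B3LYP-D3(BJ)/def2-SVP in the gas phase for the ethyl member, 13.4 kcal/mol, is higher than that for the trifluoromethyl member, 8.6 kcal/mol. On the size of the gap, the blind forecast of 3.0 kcal/mol for the gap by which the trifluoromethyl member would lie below the other, both barriers taken in electronic energy above the separated molecules at ωB97M-V/def2-TZVP//B3LYP-D3(BJ)/def2-SVP in the gas phase, came out 1.8 kcal/mol too small, which counts as a hit. Put as one figure for the pair, the barrier in electronic energy above the separated molecules at ωB97M-V/def2-TZVP//B3LYP-D3(BJ)/def2-SVP in the gas phase of the ethyl member lies 4.8 kcal/mol above that of the trifluoromethyl member.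

Now to the two transition states. The new group stands on C8. The bond to ask about is C4-C8, and then O6-C7 on the opposite side of the ring. By bond order is meant the Wiberg bond order in the IAO basis, at B3LYP-D3(BJ)/def2-SVP. The two members are about the same in the mean share of their change in bond order that the two forming bonds have made, the share of its change in bond order that C4-C8 has made and the share of its change in bond order that O6-C7 has made, all at the transition state. Within the trifluoromethyl member's saddle point, at the transition state of the trifluoromethyl member, C4-C8 and O6-C7 are about equally far along. On how evenly the two new bonds share the work, the synchronicity at the transition state of the trifluoromethyl member, 0.98, is larger than that at the transition state of the ethyl member, 0.88. As for the position along the path, the transition state is early in both members.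

The step ends at the closed rings `CC[C@H]1CN(CC)OC1(C)C` and `CCN1C[C@@H](C(F)(F)F)C(C)(C)O1`. Comparing each ring with its starting molecules, the reaction energy in electronic energy between the separate, relaxed molecules of the two sides at ωB97M-V/def2-TZVP//B3LYP-D3(BJ)/def2-SVP in the gas phase for the trifluoromethyl member, -37.5 kcal/mol, is lower than that for the ethyl member, -35.3 kcal/mol. One last pair of barriers closes the comparison: the barrier in electronic energy above the separated molecules at B3LYP-D3(BJ)/def2-SVP in the gas phase for the trifluoromethyl member, 2.3 kcal/mol, is lower than that for the ethyl member, 7.7 kcal/mol.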